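Two bonds have to be made across `[N-:4]=[N+:7]=[O:8].COC(=O)[C:9](CO)=[CH2:6]>>COC(=O)[C@@:9]1(CO)[N:4]=[N:7][O:8][CH2:6]1`: O8-C6 and N4-C9. As drawn, from left to right, this step is a 1,3-dipolar cycloaddition of nitrous oxide to an alkene. Nothing has to be broken outright. O8-N7 drops to a single bond, and C6-C9 drops to a single bond. Nitrous oxide is drawn as a chain of three atoms with N7 in the middle: N4 carries the formal negative charge, N7 the formal positive one, and O8 stands uncharged at the other end. The alkene is a methyl ester: C6 is a bare methylene end with two hydrogens, and C9 carries no hydrogen, holding the ester group through its carbonyl carbon and a hydroxymethyl group. The product carries no formal charges. C9 is drawn there as a stereocentre of one configuration, its four substituents being N4, C6, the ester carbon and the hydroxymethyl carbon. O8 in the product has two single bonds, to N7 and C6. Every barrier is taken from the separated molecules; every structure stays as optimised in the gas phase; a solvent model changes the energy alone; barriers are told in electronic energy, at B3LYP-D3(BJ)/def2-SVP. This step's barrier stands at 24.0 kcal/mol in a conductor-like polarizable continuum model of acetonitrile and at 22.3 kcal/mol in the SMD (solvation model based on density) continuum model of acetonitrile; that makes a shift of -1.7 kcal/mol. In the class as counted, 284 steps, the median of the shifts is -1.5 kcal/mol, and -1.9 kcal/mol to -1.2 kcal/mol is the span of eight in ten; this step, itself counted, lies within that span. For a further step that belongs to this class, the class's rule gives that step's barrier in the SMD model of acetonitrile as the one in the conductor-like model of acetonitrile less 1.5 kcal/mol, the margin being 0.4 kcal/mol (so far does the span reach from its median); the margin tells how well the one model's barrier can stand in for the other's, nothing on either model's accuracy. For the step at hand, 24.0 kcal/mol less 1.5 kcal/mol gives 22.5 kcal/mol, while the SMD model of acetonitrile gives 22.3 kcal/mol; the gap, 0.2 kcal/mol, lies inside the margin; without the 1.5 kcal/mol of the rule the gap is 1.7 kcal/mol.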